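Which bonds have to be made and broken in `O=C(C(F)(F)F)[C:10]1=[CH:9][CH2:7][CH2:11][CH:6]=[CH:8]1.N#C/[CH:13]=[CH:4]/C#N>>O=C(C(F)(F)F)[c:10]1[cH:9][cH:7][cH:11][cH:6][cH:8]1.N#C[CH2:13][CH2:4]C#N`, and what is each molecule on the two sides?

The step drawn here, read from left to right, is a transfer of two hydrogens from a dihydroarene to an alkene, drawn as one step.

Let us read the drawing slowly, beginning with the bonds. Two bonds have to be made, H7-C13 and H11-C4, and two have to be broken, H7-C7 and C11-H11. Each of the four is a bond to hydrogen.

Now take the molecules that carry those atoms. The hydrogens come from a six-membered carbon ring with a trifluoroacetyl group and two double bonds. Those double bonds are C10-C9 and C6-C8, and the trifluoroacetyl group stands on C10. C7 and C11 are the ring's two methylene carbons, and each carries two hydrogens: H7 is one of the pair on C7, and H11 is one of the pair on C11.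

The other reactant is an open-chain alkene, drawn trans. Its carbons C13 and C4 are joined by the double bond, and each carries one hydrogen and one cyano group.

On the product side, the ring molecule is a phenyl trifluoromethyl ketone. In its ring, C7-C11, C7-C9, C11-C6 and C8-C10, drawn single in the reactant, gain double-bond character, while C10-C9 and C6-C8, drawn double in the reactant, become bonds of the benzene ring. The other product is butanedinitrile: C13-C4 drops to a single bond, and C13 and C4 are now methylene carbons, each with its cyano group.

The level is B3LYP-D3(BJ)/def2-SVP in the gas phase, for geometries and harmonic frequencies too; both reaction energies are differences between the separate, relaxed molecules of the two sides, product side less reactant side; throughout this class two molecules become two others; free energies are for ideal gases at 298.15 K, each species at 1 atm. In electronic energy the reaction energy is -36.9 kcal/mol, in free energy -35.6 kcal/mol: this step's correction comes to +1.3 kcal/mol. By itself the entropy term is +0.2 kcal/mol: no molecule is gained or lost, so little free motion is traded for vibration or back; the rest of the correction, +1.1 kcal/mol, is zero-point energy and thermal enthalpy. Over 2,071 computed steps of every class in which two molecules become two others (up to 23 non-hydrogen atoms), the middle one of the corrections is +1.9 kcal/mol; four in five stay between +0.1 kcal/mol and +3.7 kcal/mol; so a step of no known class is estimated by its electronic reaction energy plus 1.9 kcal/mol, with 1.8 kcal/mol as the margin. A step run backwards has the opposite correction, though, so that estimate holds only for steps like those counted. Narrowed to this class (42 counted steps) the median correction is +1.2 kcal/mol and four in five fall between +0.2 kcal/mol and +1.7 kcal/mol; this step's own correction lies inside that range. With the class known, add 1.2 kcal/mol to a further step's electronic reaction energy to get the one in free energy, with a margin of 1.0 kcal/mol (how far that range reaches from its median); what the margin covers is the correction's spread, not the error of a reaction energy. This step by the coarser rule: -35.0 kcal/mol, against -35.6 kcal/mol from the calculation, a gap of 0.6 kcal/mol, inside that rule's margin of 1.8 kcal/mol. With the class known, -36.9 kcal/mol plus 1.2 kcal/mol comes to -35.7 kcal/mol, which leaves 0.1 kcal/mol to the computed -35.6 kcal/mol, inside the class's margin of 1.0 kcal/mol; on this step the class's rule is the closer of the two.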